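`C[N+:6](=[CH2:3])[N-:2]C(=O)c1ccccc1.N#CC[C:1]#[CH:5]`

Student: How high is the barrier for this step, and how far does the number differ from one level of theory to another?

Tutor: Two bonds have to be made, C3-C5 and N2-C1, in this reaction: `C[N+:6](=[CH2:3])[N-:2]C(=O)c1ccccc1.N#CC[C:1]#[CH:5]>>C[N:6]1[CH2:3][CH:5]=[C:1](CC#N)[N:2]1C(=O)c1ccccc1`. As drawn, from left to right, this step is a 1,3-dipolar cycloaddition of an azomethine imine to an alkyne.

Let us read the structures slowly. In the azomethine imine, N6 carries a methyl group and a formal positive charge, and it is double-bonded to the methylene carbon C3. N6 is also joined to N2, which carries a formal negative charge and the benzoyl group. In the alkyne, C1 and C5 are the two carbons of the triple bond: C5 bears a hydrogen and C1 bears the cyanomethyl group. On the right-hand side, C3-N6 drops to a single bond and C5-C1 is drawn as a double bond. The atoms N6, C3, C5, C1 and N2 make up the five-membered ring of the product, and neither nitrogen carries a formal charge there.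

The saddle point and the minima on both sides were optimised at B3LYP-D3(BJ)/def2-SVP, the geometry's own level, and each other level is a single point on those geometries. Two questions are open. How high is the barrier at each level? And how far does it differ from the barrier at the geometry's own level?

Energies are given in electronic energy at B3LYP-D3(BJ)/def2-SVP in the gas phase and a barrier is counted from the separated molecules, unless something else is named. For this step the calculation finds a barrier of 4.8 kcal/mol in electronic energy above the separated molecules at B3LYP-D3(BJ)/def2-SVP in the gas phase. The step as a whole has a -64.9 kcal/mol reaction energy in electronic energy between the separate, relaxed molecules of the two sides at B3LYP-D3(BJ)/def2-SVP in the gas phase.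

Now take the single points, beginning with B3LYP/6-31G(d). Here the step has a barrier of 15.0 kcal/mol in electronic energy above the separated molecules at B3LYP/6-31G(d)//B3LYP-D3(BJ)/def2-SVP in the gas phase. Its overall balance is a -56.0 kcal/mol reaction energy in electronic energy between the separate, relaxed molecules of the two sides at B3LYP/6-31G(d)//B3LYP-D3(BJ)/def2-SVP in the gas phase. As for the shift, set against B3LYP-D3(BJ)/def2-SVP, B3LYP/6-31G(d)//B3LYP-D3(BJ)/def2-SVP raises the barrier, counted from the separated molecules, by 10.2 kcal/mol; both barriers are in electronic energy in the gas phase.

Next comes a change of basis set alone, to B3LYP-D3(BJ)/def2-TZVP. The step now has a barrier of 8.4 kcal/mol in electronic energy above the separated molecules at B3LYP-D3(BJ)/def2-TZVP//B3LYP-D3(BJ)/def2-SVP in the gas phase. Its overall balance is a -57.0 kcal/mol reaction energy in electronic energy between the separate, relaxed molecules of the two sides at B3LYP-D3(BJ)/def2-TZVP//B3LYP-D3(BJ)/def2-SVP in the gas phase. The shift is the same kind of figure: set against B3LYP-D3(BJ)/def2-SVP, B3LYP-D3(BJ)/def2-TZVP//B3LYP-D3(BJ)/def2-SVP raises the barrier, counted from the separated molecules, by 3.6 kcal/mol; both barriers are in electronic energy in the gas phase.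

The remaining single point gives a barrier of 10.4 kcal/mol in electronic energy above the separated molecules at ωB97M-V/def2-TZVP//B3LYP-D3(BJ)/def2-SVP in the gas phase. For the whole step there is a -63.7 kcal/mol reaction energy in electronic energy between the separate, relaxed molecules of the two sides at ωB97M-V/def2-TZVP//B3LYP-D3(BJ)/def2-SVP in the gas phase. Finally, set against B3LYP-D3(BJ)/def2-SVP, ωB97M-V/def2-TZVP//B3LYP-D3(BJ)/def2-SVP raises the barrier, counted from the separated molecules, by 5.6 kcal/mol; both barriers are in electronic energy in the gas phase.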